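Which bonds change in `Cc1ccc[n:9]c1.[CH2:8]1[O:6][O:7]1>>Cc1ccc[n+:9]([O-:6])c1.[CH2:8]=[O:7]`, and how high is the barrier of this step? The step drawn here, read from left to right, is an oxidation of a pyridine at nitrogen to its N-oxide by a dioxirane. Three bonds are drawn as changing: N9-O6 forms, and O6-O7 and O6-C8 break. N9 is the ring nitrogen of `Cc1ccc[n:9]c1`, a six-membered ring of five carbons and one nitrogen. It is bonded to two ring carbons and bears neither a hydrogen nor a charge. A methyl group stands on a ring carbon two bonds away from N9. The partner `[CH2:8]1[O:6][O:7]1` is a three-membered ring of C8, O6 and O7, in which each oxygen is bonded to C8 and to the other oxygen. C8 is a methylene carbon, with two hydrogens and no other substituent. In the products the three-membered ring is gone. In `Cc1ccc[n+:9]([O-:6])c1`, O6 is a new substituent on N9, with a formal positive charge on N9 and a formal negative charge on O6. The second product, `[CH2:8]=[O:7]`, is formaldehyde. Its O7-C8 bond, single in the three-membered ring, rises to a double bond. Geometries from B3LYP-D3(BJ)/def2-SVP; on them electronic energies in the gas phase, barriers from the separated molecules. The barrier of this step: 9.3 kcal/mol at B3LYP-D3(BJ)/def2-SVP; 19.8 kcal/mol at ωB97M-V/def2-TZVP; the move, +10.5 kcal/mol. In its class, 33 steps computed alike, the same change comes to +11.1 kcal/mol in the median and to between +10.6 kcal/mol and +11.9 kcal/mol in eight of ten: this step lies under the lower end of that span. What carries over to a next step computed alike is the barrier at B3LYP-D3(BJ)/def2-SVP plus the class's median, with an allowance of 0.8 kcal/mol, as an estimate of the barrier at ωB97M-V/def2-TZVP: eight of ten or more of the counted steps lay inside. The bare distance between this step's two barriers is 10.5 kcal/mol; once the median is added the distance is 0.6 kcal/mol (the sum: 20.4 kcal/mol): within the allowance; the allowance is the longer of the span's two sides from the median, so a step beyond the end nearer the median can still lie within the allowance. The 33 steps counted include this step.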